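Which bonds have to be made and broken in the reaction `[BH3-:8][NH3+:3].COC(OC)/[CH:7]=[N:2]/C>>[BH2:8][NH2:3].COC(OC)[CH2:7][NH:2]C`? On the product side, H3-N2 and H8-C7 are new, while H3-N3 and B8-H8 are gone. As drawn, from left to right, this step is a transfer of two hydrogens from an amine borane to an imine.

What does the amine borane look like on the left? B8 is bonded to N3 and carries H8 and two further hydrogens. N3 carries H3 and two further hydrogens. B8 bears a formal negative charge and N3 a formal positive charge.

What surrounds the reacting atoms of the imine? C7 is joined to N2 by a double bond. N2 bears a methyl group. C7 bears one hydrogen and a carbon that carries two methoxy groups and one hydrogen.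

What stands on the right? One product has B8 bonded to N3, each atom with two hydrogens and neither with a formal charge. The other is an amine, in which C7-N2 drops to a single bond. Its C7 carries two hydrogens, and its N2 carries one hydrogen and the methyl group.

One set of geometries, optimised at B3LYP-D3(BJ)/def2-SVP, serves both levels; the energies are electronic, in the gas phase; each reaction energy is taken between the separate, relaxed molecules of the two sides. This step's reaction energy reads -31.0 kcal/mol at B3LYP-D3(BJ)/def2-SVP and -29.5 kcal/mol at B3LYP-D3(BJ)/def2-TZVP; that is a shift of +1.5 kcal/mol. In this class, with 127 steps counted, the shift has a median of +1.1 kcal/mol, eight of ten from +0.5 kcal/mol to +1.8 kcal/mol; this step is among those counted and lies inside that span. As to a further step of the class, add 1.1 kcal/mol to its reaction energy at B3LYP-D3(BJ)/def2-SVP to estimate the one at B3LYP-D3(BJ)/def2-TZVP; the margin is 0.7 kcal/mol, that span's farthest reach from its median; such a margin covers the move from one level to the other and says nothing of the error left at the second. This step by the rule: -31.0 kcal/mol plus 1.1 kcal/mol comes to -29.9 kcal/mol; at B3LYP-D3(BJ)/def2-TZVP the calculation gives -29.5 kcal/mol; 0.4 kcal/mol apart, inside the margin.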